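How high is the barrier of the step `[CH3:1][OH:5].CC(C)(c1ncco1)[CH:6]=[O:3]>>[CH2:1]=[O:5].CC(C)(c1ncco1)[CH2:6][OH:3]`, and what does its transition state look like?

The forecaster reasoned that H1 would pass as a hydride from C1 to C6 and that H5 would pass as a proton from O5 to O3. The step drawn here, read from left to right, is an uncatalysed transfer of two hydrogens from an alcohol to a carbonyl group. Partner A is `[CH3:1][OH:5]`, which bears C1, O5, H1 and H5, and partner B is `CC(C)([CH:6]=[O:3])c1ncco1`, which bears O3 and C6. In the drawing, C1 bears H1 and O5, and O5 bears H5. In partner B, C6 is double-bonded to O3 and joined to a carbon that carries two methyl groups and an oxazole ring. H1-C1 and O5-H5 break, and H1-C6 and H5-O3 form. C1-O5 rises to a double bond and C6-O3 drops to a single bond.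

The forecaster reasoned that the step would be costly with no metal to polarise the carbonyl group. It argued that C6 would have to accept a hydride while O3 would be only weakly activated by the incoming proton. C1 would likewise have to give up its hydride with no alkoxide to help. The forecaster judged that the substituents would change this only slightly. It thought that the two methyl groups would donate weakly and would give C6 no help. The oxazole ring should lie too far from the carbonyl group to activate it. From all this it guessed a figure for the barrier.

The forecaster reasoned that the carbonyl product from C1 and O5 would be an unstable one. It expected a mildly uphill step. It concluded that the transition state would be central. It pictured H1 roughly midway between C1 and C6. It also guessed a length for H1-C6 and one for O5-H5 at the transition state.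

The calculation now takes over, beginning with the shape of the path. The path runs in one stage, and the saddle point has a single imaginary frequency of 1471i cm-1. For H1, on the carbon side of the transfer, the optimised structures have H1-C1 at 1.11 Å at the reactant end of the path and H1-C1 at 1.34 Å at the transition state. At C6 the same hydrogen stands with H1-C6 at 1.33 Å and H1-C6 at 1.10 Å at the product end of the path. The blind forecast of 1.40 Å for H1-C6 at the transition state was 0.07 Å too long, which counts as a hit. The oxygen side of the transfer has O5-H5 at 0.97 Å at the reactant end of the path and O5-H5 at 1.19 Å at the transition state. The forecast of 1.20 Å for O5-H5 was 0.01 Å too long, which counts as a hit. At O3 the hydrogen H5 stands with H5-O3 at 1.20 Å and H5-O3 at 0.97 Å at the product end of the path.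

The next question is how far each bond has come. The bond orders are of Wiberg's kind, in the IAO basis and the charges are IAO charges, at B3LYP-D3(BJ)/def2-SVP. The bond order of H1-C6 at the transition state, 0.47, and that of H5-O3, 0.43, are about the same, and the bond order of H1-C1 at the transition state, 0.46, and that of O5-H5, 0.44, are about the same. The two carbon-oxygen bonds stand at a bond order of 1.33 for C1-O5 at the transition state and a bond order of 1.31 for C6-O3. The four forming and breaking bonds have made 50% of their change in bond order on average. The blind forecast that the transition state would be central holds: the transition state is central. H1-C6, H5-O3, H1-C1 and O5-H5 are about equally far along at the transition state, and along the path H1-C1 and O5-H5 change together. Turning to the motion at the saddle point, of the stretching of the four forming and breaking bonds in the imaginary mode, O5-H5 makes up 32%, and of the stretching of the four forming and breaking bonds in the imaginary mode, H1-C1 makes up 18%.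

The charges on the reacting heavy atoms come into view here. C1 has -0.17 e on C1 at the reactant end of the path and 0.02 e on C1 at the transition state. C6 has 0.29 e on C6 at the reactant end of the path and 0.14 e on C6 at the transition state. On the oxygen of partner A there is -0.55 e on O5 at the reactant end of the path and -0.47 e on O5 at the transition state, and the carbonyl oxygen has -0.37 e on O3 at the reactant end of the path and -0.48 e on O3 at the transition state.

The frontier orbitals of the two partners come next, with the HOMO of partner A at -7.3 eV at B3LYP-D3(BJ)/def2-SVP and the LUMO of partner B at -0.8 eV at B3LYP-D3(BJ)/def2-SVP. The gap from the HOMO of partner B to the LUMO of partner A at B3LYP-D3(BJ)/def2-SVP, 8.4 eV, is larger than the gap from the HOMO of partner A to the LUMO of partner B at B3LYP-D3(BJ)/def2-SVP, 6.5 eV.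

The energies remain. The level is ωB97M-V/def2-TZVP//B3LYP-D3(BJ)/def2-SVP in the gas phase and the energies are given in electronic energy with zero-point energy, unless something else is named; a barrier is counted from the complex of the two partners. The price of bringing each partner into shape is the place to begin: the electronic distortion energy of partner B at B3LYP-D3(BJ)/def2-SVP in the gas phase, 16.1 kcal/mol, is smaller than that of partner A, 46.0 kcal/mol. Against those costs stands an electronic interaction energy of -43.0 kcal/mol between the two distorted partners at the transition state at B3LYP-D3(BJ)/def2-SVP in the gas phase. The 46.0 kcal/mol of electronic energy to distort partner A, the 16.1 kcal/mol of electronic energy to distort partner B and the electronic interaction energy of -43.0 kcal/mol between them add up to the barrier of 19.1 kcal/mol in electronic energy above the separated molecules at B3LYP-D3(BJ)/def2-SVP in the gas phase. Between the two ends of the path lies a reaction energy in electronic energy with zero-point energy between the minima at the two ends of the path at ωB97M-V/def2-TZVP//B3LYP-D3(BJ)/def2-SVP in the gas phase that comes to 4.0 kcal/mol. For the step as a whole, the calculation gives a barrier of 30.4 kcal/mol in electronic energy with zero-point energy above the complex of the two partners at ωB97M-V/def2-TZVP//B3LYP-D3(BJ)/def2-SVP in the gas phase. The blind forecast of 38.0 kcal/mol for the barrier in electronic energy with zero-point energy above the complex of the two partners at ωB97M-V/def2-TZVP//B3LYP-D3(BJ)/def2-SVP in the gas phase was 7.6 kcal/mol too high.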